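`COC[N:2]=[N+:7]=[N-:1].COCC[C:6]#[CH:4]>>COCC[c:6]1[n:1][n:7][n:2](COC)[cH:4]1`

`CC[N:2]=[N+:7]=[N-:1].COCC[C:6]#[CH:4]>>CC[n:2]1[n:7][n:1][c:6](CCOC)[cH:4]1`

Each of the two reactions drawn here, read from left to right, is a 1,3-dipolar cycloaddition of an azide to an alkyne.

The methoxymethyl member and the ethyl member share one alkyne: a terminal alkyne with its hydrogen on C4 and, on C6, a two-carbon chain that ends in a methoxy group. The partner in each member is an organic azide, a chain of three nitrogens in which N2 carries the substituent, N7 in the middle bears the formal positive charge and N1 at the end bears the formal negative charge. In both reactions two new bonds form, N2-C4 and N1-C6, and no bond is drawn as breaking. N7 stays bonded to N1 and to N2, and C4 stays bonded to C6, all of these as bonds of the new ring. The one group that differs is the substituent on N2, and it sits directly on an atom that gains a bond: in the methoxymethyl member it is a methylene carrying a methoxy group, in the ethyl member a methylene carrying a methyl group. Each product is a five-membered triazole ring built from N1, N7, N2, C4 and C6, with the hydrogen on C4, the methoxy-ended chain on C6 and the azide's substituent on N2.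

The kind of energy and the level stay the same throughout: electronic energy, at B3LYP-D3(BJ)/def2-SVP; gaps of 1.0 kcal/mol or less are left uncalled; the geometries come from the gas phase for both media; a barrier means, for both members, the height above the separated molecules.

In the gas phase one finds a barrier of 15.0 kcal/mol for the methoxymethyl member and of 16.0 kcal/mol for the ethyl member: 1.0 kcal/mol apart, and so too close to call.

In a conductor-like polarizable continuum model of toluene, the methoxymethyl member has a barrier of 15.8 kcal/mol and the ethyl member one of 17.0 kcal/mol: the methoxymethyl member has the lower one, by 1.2 kcal/mol.

Between the gas phase and the conductor-like model of toluene the two barriers move by +0.8 kcal/mol (the methoxymethyl member) and +1.0 kcal/mol (the ethyl member); with its sign, as the ethyl member's barrier less the methoxymethyl member's, the gap reads +1.0 kcal/mol and then +1.2 kcal/mol: a move of 0.2 kcal/mol.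

For the 420 pairs counted in this class, which 327 reactions make up, barriers move by 1.2 kcal/mol in the median, gaps by 0.2 kcal/mol, each taken without its sign; in eight of ten pairs the gap moves by 0.5 kcal/mol at most; of the 226 pairs whose gap is called in the gas phase, the order is kept in the conductor-like model of toluene by 201, turned round by none and too close to call for 25; this pair is among those counted.

With a further pair of the class in view, the estimate of the gap in the conductor-like model of toluene is the gap in the gas phase, to within 0.5 kcal/mol in eight cases of ten; a barrier by itself moves by 1.2 kcal/mol in the median, at least twice as far as a gap (0.2 kcal/mol); none of these numbers says how accurate the continuum model is.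

This pair's gap moves by 0.2 kcal/mol, within the 0.5 kcal/mol that eight of ten keep; and an order that cannot be called in the gas phase is called in the conductor-like model of toluene: the lower barrier is the methoxymethyl member's.

How often such an estimate holds was counted on some computed cases of the class; for further cases it may hold less often.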